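The step as drawn: `[CH:4](/c1ccccc1)=[CH:3]\C(=O)Oc1ccc(cc1)C(=S)N.[CH:1]1=[CH:5]C[CH:9]=[CH:8]1.c1(C(F)(F)F)cc(cc(c1)NC(Nc1cc(cc(c1)C(F)(F)F)C(F)(F)F)=S)C(F)(F)F>>c1ccccc1[C@@H:4]1[C@H:3]([C@H:5]2C[C@@H:9]1[CH:8]=[CH:1]2)C(=O)Oc1ccc(cc1)C(=S)N.c1c(cc(cc1C(F)(F)F)C(F)(F)F)NC(=S)Nc1cc(cc(c1)C(F)(F)F)C(F)(F)F`. As drawn, the step is a Diels-Alder reaction of an unsaturated carbonyl compound with a thiourea beside it.

What can be read off the drawing? In the substrate, C3 carries the ester group, C4 carries the phenyl ring, and a double bond joins the two. The cyclopentadiene is a five-membered ring with double bonds at C9-C8 and C1-C5. Between the two molecules, C4-C9 and C3-C5 form. C3-C4 drops to a single bond, as do C9-C8 and C1-C5, and C8-C1 turns into a double bond. The diaryl thiourea stands unchanged on both sides of the arrow.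

What would someone with only the structures expect? The forecaster saw the drawings, the bonds that change, the method and what was asked, and no number. The forecaster pictured the diaryl thiourea sitting on the ester carbonyl and lowering the acceptor orbital of the alkene. The forecaster reasoned that the carbon remote from the carbonyl should accept density from the diene. C4 should then be attacked ahead of C3, with negative charge building up toward the ester. The forecaster judged that the phenyl ring would temper this by spreading the orbital over both alkene carbons, while the thiourea should push the other way. The forecaster expected C4-C9 to be clearly shorter than C3-C5 in the transition state.

What would the barrier be? The forecaster assumed that the reference would be the partners already held together, which would remove any favourable association energy from the barrier. The forecaster reasoned that giving up part of the phenyl conjugation and attacking a substituted carbon should raise the barrier, and that the aryl ester and the thiourea should lower it by a similar amount.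

How high is the barrier in the calculation? The source of both energies and geometries is a neural network potential named OrbMol v2. The potential approximates ωB97M-V/def2-TZVPD. A small network taught on like steps at the potential's target DFT level corrected geometries and energies alike. The measure is gas-phase electronic energy, from the path's first minimum; at the reactant end the molecules lie together as one complex. The step carries a -19.3 kcal/mol reaction energy between the path's two minima, where the products stay together as one complex. For the climb itself the calculation shows a barrier that comes to 17.7 kcal/mol. The blind guess of 20.5 kcal/mol for the barrier turned out 2.8 kcal/mol too high. A single arrangement and conformer of the partners was followed, and a lower one is not ruled out.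

What do the bonds look like at the saddle point? GFN2-xTB gave the bond orders, of Wiberg's kind. The two new bonds appear as C4-C9 with a bond order of 0.36 in the transition state and C3-C5 with a bond order of 0.25. The bond between the alkene carbons appears as C3-C4 with a bond order of 1.39. Inside the five-membered ring, the calculation yields C9-C8 with a bond order of 1.43, C8-C1 with a bond order of 1.40 and C1-C5 with a bond order of 1.49.

And the lengths of the two new bonds? In their finished form they come out as C4-C9 measuring 1.57 Å at the product end of the path and C3-C5 measuring 1.58 Å at the path's product end. The optimised saddle point has C4-C9 of length 2.12 Å. The guess of 2.13 Å for C4-C9 was 0.01 Å too long. Its partner bond appears as C3-C5 measuring 2.30 Å at the transition state. The guess of 2.45 Å for C3-C5 lay 0.15 Å too long. A hydrogen bond that is not drawn joins a hydrogen on nitrogen of the diaryl thiourea to a carbonyl oxygen at all three points. A hydrogen bond that is not drawn joins another hydrogen on nitrogen of the diaryl thiourea to a carbonyl oxygen at all three points. The carbonyl group on the alkene lies away from the diene (exo), and the other approach is not told here.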